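Read off `C[C:2](=[O:8])[C:7](C(F)(F)F)=[C:6]=[O:1].FC(F)(F)[CH:4]=[O:9]>>C[C:2]1=[C:7](C(F)(F)F)[C:6](=[O:1])[O:9][C@@H:4](C(F)(F)F)[O:8]1`, the bonds to be made are O8-C4 and C6-O9, and no pair of atoms comes apart outright. The step drawn here, read from left to right, is a [4+2] cycloaddition of an alpha-oxoketene with a carbonyl compound to a 1,3-dioxin-4-one. The left side holds two molecules. One is the ketene: C6 is bonded to O1 and to C7 by double bonds, and C7 carries a trifluoromethyl group and an acetyl group. C2 is the carbonyl carbon of that acetyl group, with O8 as its oxygen and a methyl group on its other side. The other molecule is trifluoroacetaldehyde, in which C4 carries one hydrogen and a trifluoromethyl group and has a double bond to O9. The right side is a single molecule, built on a six-membered ring of O8, C2, C7, C6, O9 and C4. O8-C4 joins the acetyl oxygen to the aldehyde carbon, and C6-O9 joins the ketene carbon to the aldehyde oxygen. As drawn, O8-C2, C7-C6 and C4-O9 each drop to a single bond, and C2-C7 rises to a double bond. C6 is now the carbonyl carbon of an ester, with O1 outside the ring and O9 inside it. C4 is bonded to both ring oxygens and is drawn as a stereocentre with one configuration. The geometries come from B3LYP-D3(BJ)/def2-SVP and stay the same at both levels; reaction energies are differences between the separate, relaxed molecules of the two sides; all energies are electronic energies in the gas phase. At B3LYP/def2-SVP this step's reaction energy is -29.3 kcal/mol; at B3LYP-D3(BJ)/def2-SVP it is -34.4 kcal/mol; that is a shift of -5.1 kcal/mol. Among the 473 steps counted for this class, the shift has its median at -6.1 kcal/mol; -7.6 kcal/mol to -4.3 kcal/mol holds eight of ten; among those counted, this step lies inside that span. On a further step of the class, its reaction energy at B3LYP/def2-SVP less 6.1 kcal/mol stands for the one at B3LYP-D3(BJ)/def2-SVP, with a margin of 1.8 kcal/mol (how far the span above reaches from its median); such a margin covers the move from one level to the other and says nothing of the error left at the second. Worked on this step, -29.3 kcal/mol less 6.1 kcal/mol makes -35.4 kcal/mol; the value computed at B3LYP-D3(BJ)/def2-SVP is -34.4 kcal/mol, a gap of 1.0 kcal/mol, inside the margin.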